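`N#C[C:6]1=[C:11](C#N)[C@@:5]2(C=O)[CH:8]=[CH:2][C@@H:1]1[CH2:10][CH2:3]2`

What does the drawing put on the reacting atoms? C5 carries a formyl group and is bonded to C11, C8 and C3. C1 carries one hydrogen and is bonded to C6, C2 and C10. C6 and C11 each carry a cyano group and share a double bond, C8 and C2 share a second one, and the bridge C10-C3 links C1 to C5. The six atoms C1, C2, C8, C5, C11 and C6 make up one ring. The reaction as drawn is `N#C[C:6]1=[C:11](C#N)[C@@:5]2(C=O)[CH:8]=[CH:2][C@@H:1]1[CH2:10][CH2:3]2>>N#C[c:6]1[c:11](C#N)[c:5](C=O)[cH:8][cH:2][cH:1]1.[CH2:10]=[CH2:3]`. As drawn, from left to right, this step is a retro-Diels-Alder loss of an alkene from a bicyclooctadiene to an arene. Two bonds break, C5-C3 and C1-C10, and C10-C3 rises to a double bond. On the right stand a benzene ring with two cyano groups and the formyl group, and ethylene.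

What should one make of that before any calculation? The forecaster reasoned that stretching C5-C3 would build electron density at C5. It thought the formyl group and the neighbouring cyano-bearing alkene could spread that density. The forecaster judged the relief at the hydrogen-bearing C1 to be smaller. The forecaster expected C5-C3 to lengthen ahead of C1-C10. It expected a single motion with no intermediate. The forecaster reasoned that a developing diradical would collapse at once into the ring, so ethylene should leave in one stage. The forecaster argued that both bonds would have to stretch before the ring could profit, and it expected a central transition state. It expected the cyano groups, the formyl group and the new ring to soften the cost of the two breaks.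

Now each claim goes to the test. Here the level is B3LYP-D3(BJ)/def2-SVP in the gas phase, energies are told in electronic energy and a barrier is measured from the minimum at the reactant end of the path, save where something else is named. By bond order is meant the Wiberg bond order in the IAO basis, by charge the IAO charge.

What do C5-C3 and C1-C10 measure at a point on the way up? Once 27% of the stretch of the path in which the bonds change lies behind, the electronic energy at B3LYP-D3(BJ)/def2-SVP in the gas phase has come to 20.9 kcal/mol above the minimum at the reactant end of the path; C5-C3 measures 2.03 Å (bond order 0.62), C1-C10 measures 1.82 Å (0.76).

Where does the transition state lie? The transition state lies at 46% of the stretch of the path in which the bonds change. The blind forecast that the transition state would be central holds: judged by how far the bond changes have come at the transition state, 51% on average (under 40% early, over 60% late), the transition state is central; the per cent of the stretch says where it lies on the way, which is another measure.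

How high does the energy stand at that point? The calculation finds a barrier of 33.5 kcal/mol above the minimum at the reactant end of the path, in electronic energy at ωB97M-V/def2-TZVP//B3LYP-D3(BJ)/def2-SVP in the gas phase. Beside it stands a barrier of 26.5 kcal/mol above the minimum at the reactant end of the path, in electronic energy at B3LYP-D3(BJ)/def2-SVP in the gas phase. The blind forecast of 33.0 kcal/mol for the barrier in electronic energy above the minimum at the reactant end of the path at B3LYP-D3(BJ)/def2-SVP in the gas phase lies 6.5 kcal/mol over the calculated value.

Do C5-C3 and C1-C10 change together or one after the other? C5-C3 reaches half of its change at 41% of the stretch of the path in which the bonds change; C1-C10 reaches half of its change at 48% of that stretch. The blind forecast that C5-C3 would change before C1-C10 along the path has the numbers leaning in its favour: they put C5-C3 ahead, though not by enough on every measure for a firm call.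

Does any intermediate lie on this path? The forecast that the path would run in one stage holds: the path runs in one stage.

What remains of C5-C3 and C1-C10 at a point past the saddle? Once 77% of the stretch of the path in which the bonds change lies behind, the electronic energy at B3LYP-D3(BJ)/def2-SVP in the gas phase has come to 16.4 kcal/mol above the minimum at the reactant end of the path; C5-C3 measures 2.47 Å (bond order 0.12), C1-C10 measures 2.38 Å (0.14). From the point at 77% of that stretch the energy has 21.8 kcal/mol yet to fall to the minimum at the product end of the path. The calculation gives a -5.4 kcal/mol reaction energy between the minima at the two ends of the path, in electronic energy at B3LYP-D3(BJ)/def2-SVP in the gas phase.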